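Notes to self on the allyl shift in `C=CCOc1ccccc1C(N)=O`. What the forecaster could see: the two drawn structures, the list of bonds that change, the boat shape asked for, and the kind of energy wanted. What it could not see: any number of the calculation.

The drawn change first, so I can follow it later: `NC(=O)[c:4]1[c:2]([O:1][CH2:6][CH:3]=[CH2:8])cc[cH:7][cH:11]1>>NC(=O)[C@:4]1([CH2:8][CH:3]=[CH2:6])[C:2](=[O:1])C=C[CH:7]=[CH:11]1`. The allyl group hangs on O1 through C6, and its other end is C8. The carboxamide sits on C4, the ring carbon next to C2. In the step O1-C6 breaks and C4-C8 forms. On the way C2-O1 rises to a double bond, and inside the allyl unit the double bond moves over from the C8 side to the C6 side. The product is `[CH2:6]=[CH:3][CH2:8][C@:4]1(C(N)=O)[CH:11]=[CH:7]C=C[C:2]1=[O:1]`, where C4 carries four carbon neighbours. At the transition state six of the labelled atoms (O1, C2, C4, C8, C3, C6) form the ring, in the boat shape.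

Now the forecast. The forecaster reasoned that the allyl group would migrate through a cyclic array while the benzene ring gave up its special stability. It reasoned that the carboxamide on C4 would stop the product from tautomerising back to a phenol, so the step was expected to cost energy overall. The forecaster argued that a boat should suffer from eclipsing and should lie above a chair. The forecaster concluded that these costs should add to the ordinary cost of such a migration in the barrier.

On geometry, the forecaster pictured a saddle point in which both changing bonds would still be long. It mistook the oxygen end for the more polarizable one, though oxygen is less polarizable than carbon, and it reasoned that the incipient carbonyl would weaken the breaking bond. The forecaster guessed O1-C6 as the shorter of the two distances and guessed C4-C8 as the longer. As for position, the forecaster judged that both bonds would be about midway, so the guess was central.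

On to what comes out, geometry before energy. The optimised saddle point has a single imaginary frequency of 257i cm-1, and the new carbon-carbon contact appears as C4-C8 at 2.36 Å at the transition state. The forecast of 2.25 Å for C4-C8 is 0.11 Å shorter than the calculated value and counts as a hit. For reference, the finished bond stands as C4-C8 at 1.60 Å at the product end of the path.

The breaking bond starts as O1-C6 at 1.44 Å at the reactant end of the path. At the saddle point the calculation finds O1-C6 at 2.32 Å at the transition state. On this distance, the forecast of 2.05 Å for O1-C6 is 0.27 Å shorter than the calculated value.

How far has each bond come? A convention before that: by bond order is meant the Wiberg bond order in the IAO basis, by charge the IAO charge, at B3LYP-D3(BJ)/def2-SVP. Then C4-C8 has made 32% of its change in bond order at the transition state, while O1-C6 has made 78% of its change in bond order. Against the guess that both bonds would be about midway, C4-C8 has come less far and O1-C6 further. The path itself gives the sequence: along the path O1-C6 changes before C4-C8. In the mean, on average the two forming and breaking bonds stand at 55% of their change in bond order at the transition state. Regarding where the saddle point lies, the blind forecast that the transition state would be central holds: the saddle point is central.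

Last, the energies. Convention for these: unless something else is named, an energy here is a free energy (harmonic, 1 M) at ωB97M-V/def2-TZVP on geometries from B3LYP-D3(BJ)/def2-SVP in the gas phase, and a barrier is counted from the reactant at its lowest located minimum. Across the step the computation yields a reaction energy in free energy (harmonic, 1 M) between the separate, relaxed molecules of the two sides at ωB97M-V/def2-TZVP//B3LYP-D3(BJ)/def2-SVP in the gas phase that comes to 9.0 kcal/mol. The climb to the boat saddle point comes out as a barrier of 39.9 kcal/mol in free energy (harmonic, 1 M) above the reactant at its lowest located minimum at ωB97M-V/def2-TZVP//B3LYP-D3(BJ)/def2-SVP in the gas phase. The blind forecast of 38.0 kcal/mol for the barrier in free energy (harmonic, 1 M) above the reactant at its lowest located minimum at ωB97M-V/def2-TZVP//B3LYP-D3(BJ)/def2-SVP in the gas phase lies 1.9 kcal/mol under the calculated value and counts as a hit.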